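Question: for the step `CCC[CH2:8][c:7]1[n:4][o:6][c:9](=O)[o:5]1>>CCC[CH2:8][N:4]=[C:7]=[O:5].O=[C:9]=[O:6]`, which bonds change between the two sides, and how far is its reaction energy corrected?

The step drawn here, read from left to right, is a loss of carbon dioxide from a dioxazolone to an isocyanate (the Lossen type).

A butyl chain sits on the ring carbon C7, attached through C8, a methylene carbon with an unbranched run of three further carbons beyond it. The ring carbon C9 carries an exocyclic carbonyl oxygen, and N4, O5 and O6 carry nothing outside the ring. The reactant `CCC[CH2:8][c:7]1[n:4][o:6][c:9](=O)[o:5]1` is a five-membered ring of two carbons, two oxygens and one nitrogen. Three bonds break in this step: the exocyclic bond C8-C7 and the two ring bonds N4-O6 and C9-O5. The new bond C8-N4 forms between the methylene carbon and the ring nitrogen, and the butyl chain stands on N4 on the product side. The ring is gone there, and two separate molecules take its place. One is the isocyanate `CCC[CH2:8][N:4]=[C:7]=[O:5]`, an open chain of N4, C7 and O5 in which C7-O5 rises to a double bond. The other is carbon dioxide, `O=[C:9]=[O:6]`, made up of C9, its carbonyl oxygen and O6, and in it O6-C9 rises to a double bond.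

Both reaction energies are taken between the separate, relaxed molecules of the two sides, the reactant side's energy being taken off the product side's; the geometries, the harmonic frequencies and the energies all come from one level, B3LYP-D3(BJ)/def2-SVP in the gas phase; the class is one in which one molecule becomes two; each species counts as an ideal gas at 1 atm, 298.15 K. This step's reaction energy is -38.8 kcal/mol in electronic energy and -53.2 kcal/mol in free energy: a correction of -14.4 kcal/mol. -13.2 kcal/mol is the entropy term by itself: splitting one molecule into two trades vibration for translation and rotation; beside the entropy term stands -1.2 kcal/mol of zero-point energy and thermal enthalpy. Across all classes, over 8,144 computed steps in which one molecule becomes two (none larger than 24 non-hydrogen atoms), the middle one of the corrections is -15.1 kcal/mol; four in five stay between -17.1 kcal/mol and -13.3 kcal/mol; for a similar step of a class not counted here: take 15.1 kcal/mol off its electronic reaction energy; margin 2.0 kcal/mol. The margin is too narrow for some kinds of splitting, though, which take off about 18 kcal/mol. Among 256 counted steps of this class the median correction is -14.1 kcal/mol; -14.6 kcal/mol to -13.7 kcal/mol holds four in five; this step lies inside that range. On a further step of the class the estimate of the reaction energy in free energy is its electronic reaction energy less 14.1 kcal/mol, give or take 0.5 kcal/mol, that range's farthest reach from its median; a margin here is on the correction alone, not on the reaction energy's own accuracy. For this step the count of molecules alone leads to -53.9 kcal/mol, the calculation to -53.2 kcal/mol: a gap of 0.7 kcal/mol, inside the count's margin of 2.0 kcal/mol. The class's rule, worked likewise: -38.8 kcal/mol less 14.1 kcal/mol gives -52.9 kcal/mol, 0.3 kcal/mol from the computed -53.2 kcal/mol, inside the class's margin of 0.5 kcal/mol; the nearer estimate is the class's.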